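`CCOc1cccc[c:4]1[O:7][C:3](C)=[S:5]>>CCOc1cccc[c:4]1[S:5][C:3](C)=[O:7]`

`C[C:3](=[S:5])[O:7][c:4]1ccccc1Oc1ccccc1>>C[C:3]([S:5][c:4]1ccccc1Oc1ccccc1)=[O:7]`

Each of the two reactions drawn here, read from left to right, is a 1,3 shift of an aryl group from oxygen to sulfur in O-aryl thiono compounds.

The reacting core is identical in the ethoxy member and the phenoxy member: a benzene ring carbon, C4, is bonded to O7, and O7 is bonded to C3, a thiocarbonyl carbon that also carries a methyl group and a double bond to S5. Each reactant is an aryl ester of thioacetic acid, attached through oxygen. In both reactions the C4-S5 bond forms and the C4-O7 bond breaks. The O7-C3 bond rises to a double bond, and the C3-S5 bond drops to a single bond. C3 keeps its methyl group and stays bonded to both O7 and S5.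

One group differs, and it sits on the unlabelled ring carbon next to C4, the atom at which one bond forms and one breaks. In the ethoxy member this group is an ethyl chain bound to the ring through an ether oxygen. In the phenoxy member it is a second benzene ring bound through an ether oxygen. The group keeps its ring position from reactant to product, and none of its bonds is among those that change. Each product is a thioester: C3 bears the methyl group, a double bond to O7 and a single bond to S5, and S5 is bonded to C4 of the substituted ring.

All barriers here are electronic energies from one level, B3LYP-D3(BJ)/def2-SVP; gaps of 1.0 kcal/mol or less are left uncalled; the two barriers have the same kind of zero: the reactant at its lowest located minimum; both media use one set of geometries, optimised in the gas phase. For the ethoxy member the barrier in the gas phase is 44.1 kcal/mol, for the phenoxy member it is 41.9 kcal/mol, a gap of 2.2 kcal/mol with the phenoxy member as the lower. The ethoxy member comes to a barrier of 43.5 kcal/mol in a conductor-like polarizable continuum model of acetonitrile, the phenoxy member to one of 42.2 kcal/mol; the gap is 1.3 kcal/mol, and the lower barrier is the phenoxy member's. The barriers move by -0.6 kcal/mol for the ethoxy member and by +0.3 kcal/mol for the phenoxy member between the gas phase and the conductor-like model of acetonitrile; taken as the phenoxy member's barrier less the ethoxy member's, the gap is -2.2 kcal/mol in the gas phase and -1.3 kcal/mol in the conductor-like model of acetonitrile, a move of 0.9 kcal/mol. Across 160 counted pairs of 145 reactions in this class, 0.3 kcal/mol is the median size of a barrier's move and 0.2 kcal/mol that of a gap's; eight of ten gaps move by 0.6 kcal/mol or less; the order that is called in the gas phase, in 41 pairs, stands in the conductor-like model of acetonitrile in 31, is turned round in none and is too close to call in 10; the class's count takes in this pair too. Turning to a further pair of the class, the gap in the gas phase stands for the gap in the conductor-like model of acetonitrile, give or take 0.6 kcal/mol in eight cases of ten; a single barrier moves further, though by less than twice as much: 0.3 kcal/mol in the median against 0.2 kcal/mol; what is counted is what the change of medium does to a pair's gap, not the error of the continuum model. For this pair the gap's move is 0.9 kcal/mol: beyond the 0.6 kcal/mol that covers eight cases of ten; the phenoxy member has the lower barrier in the gas phase and in the conductor-like model of acetonitrile alike: the order holds.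

How often such an estimate holds was counted on some computed cases of the class; for further cases it may hold less often.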